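Start with the bonds, and keep the labelled reaction before you: `N([CH:2]=[O:5])[C:6](=[O:8])[CH3:4]>>N1[C@@H:2]([OH:5])[O:8][C:6]1=[CH2:4]`. In the reactant `[CH3:4][C:6](=[O:8])N[CH:2]=[O:5]`, H4 sits on the methyl carbon C4. That C4-H4 bond breaks, and a new bond O5-H4 forms on the formyl oxygen. The other carbonyl oxygen, O8, reaches across to the formyl carbon, and O8-C2 forms. What does that second bond do to the skeleton? C2 and C6 are already joined through the nitrogen, so a ring of four atoms closes in the product `C=C1N[C@@H](O)O1`.

Now the bonds that stay but change their order. C4-C6 rises to a double bond. C6-O8 drops to a single bond. C2-O5 drops to a single bond as well, and O5 ends as a hydroxyl oxygen. You can count six changes in this step. At the saddle point the reacting atoms form a ring of six atoms: H4, C4, C6, O8, C2 and O5.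

Where were the structures found? The saddle point and the minima on both sides of it were optimised at B3LYP-D3(BJ)/def2-SVP in the gas phase. The two other levels are single points on those geometries. You need one convention for the energies: barriers are counted from the minimum at the reactant end of the path; unless something else is named they are given in electronic energy, in the gas phase, at B3LYP-D3(BJ)/def2-SVP.

So here are your questions. How far does the barrier of this step move when the level changes? Which way does it move? And how high is it at each level?

Take the shifts one level after another. For this saddle point the calculation finds that going from B3LYP-D3(BJ)/def2-SVP to M06-2X/def2-TZVP//B3LYP-D3(BJ)/def2-SVP, in electronic energy in the gas phase, lowers the barrier, counted from the minimum at the reactant end of the path, by 1.5 kcal/mol. The next level comes in its turn, and here going from B3LYP-D3(BJ)/def2-SVP to ωB97M-V/def2-TZVP//B3LYP-D3(BJ)/def2-SVP, in electronic energy in the gas phase, lowers the barrier, counted from the minimum at the reactant end of the path, by 2.9 kcal/mol.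

Now the barriers themselves, in the same order of levels. At the geometry's own level the calculation gives a 94.3 kcal/mol barrier in electronic energy above the minimum at the reactant end of the path at B3LYP-D3(BJ)/def2-SVP in the gas phase. The first single point gives a 92.8 kcal/mol barrier in electronic energy above the minimum at the reactant end of the path at M06-2X/def2-TZVP//B3LYP-D3(BJ)/def2-SVP in the gas phase. The second single point gives a 91.4 kcal/mol barrier in electronic energy above the minimum at the reactant end of the path at ωB97M-V/def2-TZVP//B3LYP-D3(BJ)/def2-SVP in the gas phase.

And where does the product end of the path lie? At the geometry's own level the calculation gives a reaction energy of 51.5 kcal/mol in electronic energy between the minima at the two ends of the path at B3LYP-D3(BJ)/def2-SVP in the gas phase. The first single point gives a reaction energy of 44.7 kcal/mol in electronic energy between the minima at the two ends of the path at M06-2X/def2-TZVP//B3LYP-D3(BJ)/def2-SVP in the gas phase. The second gives a reaction energy of 45.7 kcal/mol in electronic energy between the minima at the two ends of the path at ωB97M-V/def2-TZVP//B3LYP-D3(BJ)/def2-SVP in the gas phase.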